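Notes on one change. The trifluoromethyl member as drawn: `CC(=O)[N-:1]/[N+:8](C)=[N:6]/C(F)(F)F.Br[C:2]#[CH:3]>>CC(=O)[N:1]1[N:8](C)[N:6](C(F)(F)F)[C:2](Br)=[CH:3]1`. The chain of three nitrogens runs N1, N8, N6. N1 carries the acetyl group and a formal negative charge, N8 carries a methyl group and a formal positive charge, and N6 carries the trifluoromethyl group. In bromoacetylene, `[CH:3]#[C:2]Br`, C2 bears the bromine and C3 the hydrogen. The second member has a cyclopropyl ring on N6 in place of the trifluoromethyl group, with the same bromoacetylene as partner: `CC(=O)[N-]/[N+](C)=N/C1CC1`.

Two bonds form, N6-C2 and N1-C3, and a ring of five atoms closes. N6-N8 drops to a single bond, and C2-C3 goes from triple to double as drawn. So the varied group stands directly on an atom that gains a bond.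

Now what the structures alone led the forecaster to. The forecaster reasoned that the filled orbital of the dipole should donate into the empty orbital of the alkyne. Anything that concentrates lone-pair density on N6 should lower the barrier, and anything that depletes N6 should raise it. The cyclopropyl ring was thought to feed density toward N6. The trifluoromethyl group was thought to pull density out of the dipole. The forecaster expected the cyclopropyl member to have the lower barrier. A clear separation was expected too, since the change would act directly on the attacking atom.

Energies are given in electronic energy at ωB97M-V/def2-TZVP//B3LYP-D3(BJ)/def2-SVP in the gas phase, unless something else is named, and a barrier is counted from the separated molecules. As to the order of the two members, the blind forecast that the cyclopropyl member would have the lower barrier holds: the barrier in electronic energy above the separated molecules at ωB97M-V/def2-TZVP//B3LYP-D3(BJ)/def2-SVP in the gas phase for the cyclopropyl member, 13.0 kcal/mol, is lower than that for the trifluoromethyl member, 14.3 kcal/mol. The blind forecast of 3.0 kcal/mol for the gap by which the cyclopropyl member would lie below the other, both barriers taken in electronic energy above the separated molecules at ωB97M-V/def2-TZVP//B3LYP-D3(BJ)/def2-SVP in the gas phase, came out 1.7 kcal/mol too large, which counts as a hit. Going from the trifluoromethyl group to the cyclopropyl ring on N6, the barrier in electronic energy above the separated molecules at ωB97M-V/def2-TZVP//B3LYP-D3(BJ)/def2-SVP in the gas phase of the cyclopropyl member lies 1.3 kcal/mol below that of the trifluoromethyl member.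

What do the two transition states look like at the reacting atoms? Charges are IAO charges and bond orders are Wiberg bond orders in the IAO basis, at B3LYP-D3(BJ)/def2-SVP. The transition state is early in both members. Start at N6, the atom carrying the changed group: the charge on N6 at the transition state of the cyclopropyl member, -0.17 e, is more positive than that at the transition state of the trifluoromethyl member, -0.24 e. Its new bonding partner is C2, and there the charge on C2 at the transition state of the cyclopropyl member, -0.21 e, is more negative than that at the transition state of the trifluoromethyl member, -0.17 e. Then the other new bond, N1-C3, at its nitrogen end, the atom with the acetyl group: the charge on N1 at the transition state of the trifluoromethyl member, -0.20 e, is more positive than that at the transition state of the cyclopropyl member, -0.23 e. For the remaining measures of the saddle point, the two members are about the same in the mean share of their change in bond order that the two forming bonds have made, the charge on C3 and the synchronicity, all at the transition state.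

Where does the step end? The closed ring is the end point, and the reaction energy in electronic energy between the separate, relaxed molecules of the two sides at ωB97M-V/def2-TZVP//B3LYP-D3(BJ)/def2-SVP in the gas phase for the cyclopropyl member, -67.1 kcal/mol, is higher than that for the trifluoromethyl member, -68.9 kcal/mol. Last entry, a second pair of barriers to keep beside the first: the barrier in electronic energy above the separated molecules at B3LYP-D3(BJ)/def2-SVP in the gas phase for the cyclopropyl member, 6.6 kcal/mol, is lower than that for the trifluoromethyl member, 7.8 kcal/mol.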